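Which groups sit on the reacting atoms of `CO[C:2]1=[CH:5][C:4](=O)[C@@H:7]1[Si](C)(C)C>>CO/[C:2]([CH:5]=[C:4]=O)=[CH:7]/[Si](C)(C)C`? C2 bears a methoxy group, joined through its oxygen. C7 bears a trimethylsilyl group and one hydrogen, C5 bears one hydrogen, and C4 bears a carbonyl oxygen.

As drawn, from left to right, this step is an electrocyclic ring opening of a cyclobutenone to a vinylketene.

What is the molecule on the left? The reactant, `CO[C:2]1=[CH:5][C:4](=O)[C@@H:7]1[Si](C)(C)C`, is a ring of four carbon atoms with one carbon-carbon double bond and one ketone. Its ring runs from C2 by the double bond to C5, then on to C4 and C7, and back to C2. C7 is the one stereocentre of the drawing.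

What is the molecule on the right? The product, `CO/[C:2]([CH:5]=[C:4]=O)=[CH:7]/[Si](C)(C)C`, is an open chain with no ring. C4 is the ketene carbon, doubly bonded to its oxygen and to C5. C7 stands at the far end of the chain, doubly bonded to C2. Across C2-C7 the drawing places the methoxy group and the trimethylsilyl group trans.

Which bonds are gone, and which are new? C4-C7 breaks, and the ring opens there. No new connection between atoms appears on the product side. C4-C5 rises to a double bond, and C2-C7 rises to a double bond. C5-C2 drops to a single bond.

By reaction energy is meant the difference between the reactant and the product, each at its lowest located minimum; all energies are electronic energies in the gas phase; both levels are run on one set of geometries, from B3LYP-D3(BJ)/def2-SVP.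

The reaction energy of this step is 1.2 kcal/mol at B3LYP-D3(BJ)/def2-SVP, -1.4 kcal/mol at B3LYP-D3(BJ)/def2-TZVP: the reaction energy shifts by -2.6 kcal/mol; so the reaction energy changes sign with the level.

Within the class, over 919 counted steps, the median shift is -1.8 kcal/mol, with eight of ten between -2.9 kcal/mol and -0.7 kcal/mol; this step, one of those counted, lies inside that span.

As to a further step of the class, take 1.8 kcal/mol off the value at B3LYP-D3(BJ)/def2-SVP, and the result estimates that step's reaction energy at B3LYP-D3(BJ)/def2-TZVP, usually to within 1.1 kcal/mol, as far as that span reaches from the median; such a margin covers the move from one level to the other and says nothing of the error left at the second.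

Worked on this step, 1.2 kcal/mol less 1.8 kcal/mol makes -0.6 kcal/mol; the calculation at B3LYP-D3(BJ)/def2-TZVP has -1.4 kcal/mol; the two values lie 0.8 kcal/mol apart, inside the margin.

How often such an estimate holds was counted on some computed cases of the class; for further cases it may hold less often.

On the same geometries the more reliable ωB97M-V/def2-TZVP gives this step a reaction energy of +3.0 kcal/mol. In electronic energy the step is therefore uphill, not downhill.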